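`CCC[N+:4]([B-:8](F)(F)[CH2:3][CH:1]=[CH2:2])=[CH2:9]`

There is one bond to make and one to break, C2-C9 and C3-B8, and both stand in this reaction: `CCC[N+:4]([B-:8](F)(F)[CH2:3][CH:1]=[CH2:2])=[CH2:9]>>CCC[N:4]([B:8](F)F)[CH2:9][CH2:2][CH:1]=[CH2:3]`. The step drawn here, read from left to right, is a transfer of the allyl group from boron to the imine carbon within the adduct of an allylborane with an imine, over a ring of six, giving an aminoborane.

On the left, B8 carries two fluorines and the allyl group through C3, while N4 carries the propyl group and a double bond to C9. C2, the alkene end of the allyl group, is the carbon that bonds to C9. In the same step, C1-C3 rises to a double bond, C2-C1 drops to a single bond and N4-C9 drops to a single bond. The formal plus on N4 and the formal minus on B8 are gone on the right, where boron still has its two fluorines.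

The saddle point and the minima on both sides were optimised at B3LYP-D3(BJ)/def2-SVP. At that saddle point the reacting atoms form a ring of six atoms, in a chair. How high is the barrier, what is the energy of the whole step, and how far do these numbers differ when other levels are applied to the same structures? Unless something else is named, barriers are counted from the reactant at its lowest located minimum and given in electronic energy, in the gas phase, at B3LYP-D3(BJ)/def2-SVP.

The calculation finds a barrier of 5.8 kcal/mol above the reactant at its lowest located minimum, in electronic energy at B3LYP-D3(BJ)/def2-SVP in the gas phase. For the whole step it has a reaction energy of -22.4 kcal/mol between the reactant and the product, each at its lowest located minimum, in electronic energy at B3LYP-D3(BJ)/def2-SVP in the gas phase.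

The same functional with another basis set is B3LYP-D3(BJ)/6-31G(d). This single point comes out with a barrier of 5.3 kcal/mol above the reactant at its lowest located minimum, in electronic energy at B3LYP-D3(BJ)/6-31G(d)//B3LYP-D3(BJ)/def2-SVP in the gas phase. For the whole step it has a reaction energy of -22.9 kcal/mol between the reactant and the product, each at its lowest located minimum, in electronic energy at B3LYP-D3(BJ)/6-31G(d)//B3LYP-D3(BJ)/def2-SVP in the gas phase. Set against B3LYP-D3(BJ)/def2-SVP, B3LYP-D3(BJ)/6-31G(d)//B3LYP-D3(BJ)/def2-SVP moves the barrier, counted from the reactant at its lowest located minimum, by 0.5 kcal/mol: the two values count as about the same; both barriers are in electronic energy in the gas phase.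

A second functional enters with PBE0-D3(BJ)/def2-SVP, on the basis set of the geometry. The step now carries a barrier of 3.8 kcal/mol above the reactant at its lowest located minimum, in electronic energy at PBE0-D3(BJ)/def2-SVP//B3LYP-D3(BJ)/def2-SVP in the gas phase. Product and reactant stand apart by a reaction energy of -24.0 kcal/mol between the reactant and the product, each at its lowest located minimum, in electronic energy at PBE0-D3(BJ)/def2-SVP//B3LYP-D3(BJ)/def2-SVP in the gas phase. Set against B3LYP-D3(BJ)/def2-SVP, PBE0-D3(BJ)/def2-SVP//B3LYP-D3(BJ)/def2-SVP lowers the barrier, counted from the reactant at its lowest located minimum, by 2.0 kcal/mol; both barriers are in electronic energy in the gas phase.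

PBE0-D3(BJ)/def2-TZVP keeps that functional and takes another basis set. Here the step carries a barrier of 4.6 kcal/mol above the reactant at its lowest located minimum, in electronic energy at PBE0-D3(BJ)/def2-TZVP//B3LYP-D3(BJ)/def2-SVP in the gas phase. The two ends stand apart by a reaction energy of -24.2 kcal/mol between the reactant and the product, each at its lowest located minimum, in electronic energy at PBE0-D3(BJ)/def2-TZVP//B3LYP-D3(BJ)/def2-SVP in the gas phase. Set against B3LYP-D3(BJ)/def2-SVP, PBE0-D3(BJ)/def2-TZVP//B3LYP-D3(BJ)/def2-SVP lowers the barrier, counted from the reactant at its lowest located minimum, by 1.2 kcal/mol; both barriers are in electronic energy in the gas phase.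

A third functional, on the basis set of the geometry, is ωB97X-D/def2-SVP. This single point assigns a barrier of 7.1 kcal/mol above the reactant at its lowest located minimum, in electronic energy at ωB97X-D/def2-SVP//B3LYP-D3(BJ)/def2-SVP in the gas phase. For the whole step there is a reaction energy of -25.2 kcal/mol between the reactant and the product, each at its lowest located minimum, in electronic energy at ωB97X-D/def2-SVP//B3LYP-D3(BJ)/def2-SVP in the gas phase. Set against B3LYP-D3(BJ)/def2-SVP, ωB97X-D/def2-SVP//B3LYP-D3(BJ)/def2-SVP raises the barrier, counted from the reactant at its lowest located minimum, by 1.3 kcal/mol; both barriers are in electronic energy in the gas phase.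

Last, with a fourth functional and another basis set, the computed step has a barrier of 8.1 kcal/mol above the reactant at its lowest located minimum, in electronic energy at M06-2X/def2-TZVP//B3LYP-D3(BJ)/def2-SVP in the gas phase. Its two ends are separated by a reaction energy of -23.8 kcal/mol between the reactant and the product, each at its lowest located minimum, in electronic energy at M06-2X/def2-TZVP//B3LYP-D3(BJ)/def2-SVP in the gas phase. Set against B3LYP-D3(BJ)/def2-SVP, M06-2X/def2-TZVP//B3LYP-D3(BJ)/def2-SVP raises the barrier, counted from the reactant at its lowest located minimum, by 2.3 kcal/mol; both barriers are in electronic energy in the gas phase.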